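`C[C:5]([CH:1]=[CH2:7])=[CH2:4].O=[N+]([O-])[CH:9]=[CH2:6]`

Bonds to make: C7-C9 forms, and C4-C6 forms. Those are the two new single bonds. I write the reaction down as `C[C:5]([CH:1]=[CH2:7])=[CH2:4].O=[N+]([O-])[CH:9]=[CH2:6]>>C[C:5]1=[CH:1][CH2:7][C@H:9]([N+](=O)[O-])[CH2:6][CH2:4]1`.

Now the bonds already there. C7-C1 drops to a single bond. C5-C4 drops to a single bond. C9-C6 drops to a single bond. C1-C5 rises to a double bond. I commit to that list.

Who brings what? The diene is `[CH2:7]=[CH:1][C:5](=[CH2:4])C`. Its methyl group stands on C5, and its two methylene ends are C7 and C4. The other molecule is `[CH2:6]=[CH:9][N+](=O)[O-]`. Its nitro group stands on C9, and C6 is its methylene end. C7 meets the carbon with the nitro group; C4 meets C6. The product is `CC1=CC[C@H]([N+](=O)[O-])CC1`, a cyclohexene with the methyl group on the double bond.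

At the saddle point the reacting atoms form a ring of six atoms, C1, C5, C4, C6, C9 and C7, and the approach is endo. The geometries of the saddle point and of the minima on both sides were optimised at B3LYP-D3(BJ)/def2-SVP in the gas phase. Every other level is a single point on those geometries.

How high is the barrier? What does each of the other levels give for it?

I fix the convention before any energy: energies are given in electronic energy at B3LYP-D3(BJ)/def2-SVP in the gas phase, unless something else is named, and a barrier is counted from the separated molecules.

For the barrier itself, level by level, the barrier in electronic energy above the separated molecules in the gas phase, always with the saddle point and the minima on both sides as optimised at B3LYP-D3(BJ)/def2-SVP, comes to 6.9 kcal/mol at B3LYP-D3(BJ)/def2-SVP, 15.9 kcal/mol at B3LYP/def2-SVP, 11.1 kcal/mol at B3LYP-D3(BJ)/def2-TZVP, 14.5 kcal/mol at ωB97M-V/def2-TZVP, 11.2 kcal/mol at ωB97X-D/def2-SVP and 15.2 kcal/mol at ωB97X-D/def2-TZVP.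

Next question: what is each shift against the geometry's own level? I take the levels in the same order. For the first of them, set against B3LYP-D3(BJ)/def2-SVP, B3LYP/def2-SVP//B3LYP-D3(BJ)/def2-SVP raises the barrier, counted from the separated molecules, by 9.0 kcal/mol, both in electronic energy in the gas phase. With the other basis set, set against B3LYP-D3(BJ)/def2-SVP, B3LYP-D3(BJ)/def2-TZVP//B3LYP-D3(BJ)/def2-SVP raises the barrier, counted from the separated molecules, by 4.2 kcal/mol, both in electronic energy in the gas phase. Next in line, set against B3LYP-D3(BJ)/def2-SVP, ωB97M-V/def2-TZVP//B3LYP-D3(BJ)/def2-SVP raises the barrier, counted from the separated molecules, by 7.6 kcal/mol, both in electronic energy in the gas phase. Then, set against B3LYP-D3(BJ)/def2-SVP, ωB97X-D/def2-SVP//B3LYP-D3(BJ)/def2-SVP raises the barrier, counted from the separated molecules, by 4.2 kcal/mol, both in electronic energy in the gas phase. To finish the row, set against B3LYP-D3(BJ)/def2-SVP, ωB97X-D/def2-TZVP//B3LYP-D3(BJ)/def2-SVP raises the barrier, counted from the separated molecules, by 8.3 kcal/mol, both in electronic energy in the gas phase.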